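The bond at issue in `C[C@@H:4]1[C:7](=O)[CH:9]=[C:2]1c1ccccc1F>>C/[CH:4]=[C:2](\c1ccccc1F)[CH:9]=[C:7]=O` is C7-C4. Read across the arrow, C7-C4 breaks, and the drawing marks no bond as forming in its place. Around the ring, C9-C2 drops to a single bond, C7-C9 rises to a double bond, and C2-C4 rises to a double bond. The reactant is a four-membered ring holding a carbonyl group and a carbon-carbon double bond. C7 carries the carbonyl oxygen and C9 a hydrogen. C4 carries a methyl group and a hydrogen, and C2 carries the fluorophenyl ring, with fluorine ortho to the point of attachment. In the product the chain runs from the methyl-bearing C4 through C2 and C9 to C7, which keeps its oxygen.

The step drawn here, read from left to right, is an electrocyclic ring opening of a cyclobutenone to a vinylketene.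

How far apart are C7 and C4 when the system crosses the transition state? How much of the bond order between them is gone by then, and what have C7-C9, C2-C4 and C9-C2 become at that point? Does charge gather on either of the two carbons as they part? Where on the way from reactant to product does the transition state lie, and how high is it?

The charges are IAO charges and the bond orders are of Wiberg's kind, in the IAO basis, at B3LYP-D3(BJ)/def2-SVP. The optimised structures have C7-C4 at 1.56 Å at the reactant end of the path and C7-C4 at 2.09 Å at the transition state. The breaking bond shows a C7-C4 bond order of 0.43, and C7-C4 has covered 56% of the way to its product bond order. Around the ring the same structure has a C7-C9 bond order of 1.36, a C2-C4 bond order of 1.30 and a C9-C2 bond order of 1.34. C7 carries a charge of 0.37 e on C7 at the reactant end of the path and then a charge of 0.38 e on C7 at the transition state. C4 carries a charge of -0.14 e on C4 at the reactant end of the path and then a charge of -0.19 e on C4 at the transition state. This is a central transition state, and the path runs in one stage.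

Read every energy as electronic energy at ωB97M-V/def2-TZVP on geometries from B3LYP-D3(BJ)/def2-SVP in the gas phase unless the sentence names something else, and every barrier as measured from the minimum at the reactant end of the path. The step faces a barrier above the minimum at the reactant end of the path, in electronic energy at ωB97M-V/def2-TZVP//B3LYP-D3(BJ)/def2-SVP in the gas phase that comes to 28.1 kcal/mol. It ends with a 2.7 kcal/mol reaction energy between the minima at the two ends of the path, in electronic energy at ωB97M-V/def2-TZVP//B3LYP-D3(BJ)/def2-SVP in the gas phase.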